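In `C/[N:6]=[CH:5]\C`, C5 carries a methyl group and a hydrogen and is double-bonded to N6, which bears a methyl group of its own. In `N/[CH:8]=[CH:2]/O`, the double bond joins C2 and C8, with a hydroxyl group on C2 and an amino group on C8. Each carbon of that double bond thus has one oxygen or nitrogen substituent and one hydrogen. The other double bond has a nitrogen at one end and a carbon at the other, and each of its atoms carries one methyl group. The whole step is `C/[N:6]=[CH:5]\C.N/[CH:8]=[CH:2]/O>>C[N:6]1[CH:5](C)[CH:2](O)[CH:8]1N`.

The product as drawn holds a four-membered ring of three carbons and one nitrogen. Two bonds form, C5-C2 and N6-C8. C2-C8 drops to a single bond, and C5-N6 drops to a single bond. In the product, the carbon with the hydroxyl group is bonded to the carbon with the methyl group, and C8 carries two nitrogens, the ring's N6 and the amino group. The methyl groups, the hydroxyl group and the amino group keep their bonds as drawn.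

Throughout, barriers are counted from the complex of the two partners; unless something else is named they are given in electronic energy, in the gas phase, at B3LYP-D3(BJ)/def2-SVP. Likewise, bond orders are Wiberg bond orders in the IAO basis. The pairs to watch along the path are C5 with C2 and N6 with C8. At 3% of the stretch of the path in which the bonds change the electronic energy at B3LYP-D3(BJ)/def2-SVP in the gas phase is 31.7 kcal/mol above the complex of the two partners, with C5-C2 at 2.27 Å (bond order 0.08), N6-C8 at 2.45 Å (0.03).

Where does the transition state lie? The transition state lies at 34% of the stretch of the path in which the bonds change, and judged by how far the bond changes have come, the transition state is early. What lengths and bond orders do C5-C2 and N6-C8 have at that place? At 34% of the stretch of the path in which the bonds change the electronic energy at B3LYP-D3(BJ)/def2-SVP in the gas phase is 57.1 kcal/mol above the complex of the two partners, with C5-C2 at 1.96 Å (bond order 0.47), N6-C8 at 2.26 Å (0.23). In the calculation, the reacting atoms N6, C5, C2 and C8 form a ring of four atoms at the transition state.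

How high is the barrier? The calculation finds a barrier in electronic energy above the complex of the two partners at B3LYP-D3(BJ)/def2-SVP in the gas phase that comes to 57.1 kcal/mol. Beside it stands a barrier in electronic energy above the complex of the two partners at ωB97M-V/def2-TZVP//B3LYP-D3(BJ)/def2-SVP in the gas phase that comes to 57.7 kcal/mol. For this step, the path runs in one stage.

The bonds to read once more are C5-C2 and N6-C8, the two that close the ring. At 99% of the stretch of the path in which the bonds change the electronic energy at B3LYP-D3(BJ)/def2-SVP in the gas phase is 4.7 kcal/mol above the complex of the two partners, with C5-C2 at 1.54 Å (bond order 0.97), N6-C8 at 1.69 Å (0.85). The point at 99% of that stretch is not the path's end: its energy stands 18.6 kcal/mol above the minimum at the product end of the path. The step carries a reaction energy in electronic energy between the minima at the two ends of the path at B3LYP-D3(BJ)/def2-SVP in the gas phase that comes to -13.9 kcal/mol.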